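`COC(=O)CN1C(=O)[CH:3]=[CH:1]C1=O.C[C:8](=[O:10])[O:7][OH:4]`

C1 and C3 share the double bond of `COC(=O)CN1C(=O)[CH:3]=[CH:1]C1=O`; each carries one hydrogen and stands next to a ring carbonyl group. That ring has five atoms, with a nitrogen between the two carbonyl groups, and the nitrogen carries a methylene group bearing the methyl ester. In `C[C:8](=[O:10])[O:7][OH:4]`, O4 carries H4 and is bonded to O7, and O7 sits on C8, which also carries the carbonyl oxygen O10 and a methyl group. As a whole the step is `COC(=O)CN1C(=O)[CH:3]=[CH:1]C1=O.C[C:8](=[O:10])[O:7][OH:4]>>COC(=O)CN1C(=O)[C@H:3]2[C@@H:1](C1=O)[O:4]2.C[C:8]([OH:10])=[O:7]`.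

As drawn, from left to right, this step is an epoxidation of an alkene by a peracid (the Prilezhaev reaction).

C3-O4 and C1-O4 form, so O4 closes a ring with C1 and C3. O4-O7 and O4-H4 break, H4-O10 forms, O7-C8 rises to a double bond, and C3-C1 and C8-O10 drop to single bonds.

The forecaster pictured the π electrons of the double bond attacking O4 while H4 passes to O10. The forecaster reasoned that the two ring carbonyl groups would pull electron density away from the double bond. It reasoned that these groups should slow the step, and it expected a barrier above that of a simple alkene. The forecaster reasoned that trading the weak oxygen-oxygen bond and the π bond for two strong carbon-oxygen bonds should make the step strongly exothermic. It expected the bicyclic product and the lost conjugation with the carbonyl groups to reduce that driving force.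

For the numbers, here the level is ωB97M-V/def2-TZVP//B3LYP-D3(BJ)/def2-SVP in the gas phase, energies are told in electronic energy and a barrier is measured from the separated molecules, save where something else is named. The calculation finds a barrier that comes to 29.9 kcal/mol above the separated molecules, in electronic energy at ωB97M-V/def2-TZVP//B3LYP-D3(BJ)/def2-SVP in the gas phase. The blind forecast of 24.0 kcal/mol for the barrier in electronic energy above the separated molecules at ωB97M-V/def2-TZVP//B3LYP-D3(BJ)/def2-SVP in the gas phase came out 5.9 kcal/mol too low.

That figure is one kind of energy among several for the same saddle point. Zero-point energy is the next term, and with it the step shows a barrier that comes to 29.1 kcal/mol above the separated molecules, in electronic energy with zero-point energy at ωB97M-V/def2-TZVP//B3LYP-D3(BJ)/def2-SVP in the gas phase. The enthalpy of activation is the difference in enthalpy between the saddle point and the separated molecules, that is, the electronic energy difference plus the zero-point and thermal terms. Here the step has a barrier that comes to 29.0 kcal/mol above the separated molecules, in enthalpy at ωB97M-V/def2-TZVP//B3LYP-D3(BJ)/def2-SVP in the gas phase. Free energy comes next, with a barrier that comes to 40.7 kcal/mol above the separated molecules, in free energy (harmonic, 1 atm) at ωB97M-V/def2-TZVP//B3LYP-D3(BJ)/def2-SVP in the gas phase. The treatment of the low modes is a further choice, and it yields a barrier that comes to 42.2 kcal/mol above the separated molecules, in free energy (low modes after Grimme, 1 atm) at ωB97M-V/def2-TZVP//B3LYP-D3(BJ)/def2-SVP in the gas phase. The standard state remains. The harmonic treatment then gives a barrier that comes to 38.8 kcal/mol above the separated molecules, in free energy (harmonic, 1 M) at ωB97M-V/def2-TZVP//B3LYP-D3(BJ)/def2-SVP in the gas phase. The low-mode treatment gives a barrier that comes to 40.3 kcal/mol above the separated molecules, in free energy (low modes after Grimme, 1 M) at ωB97M-V/def2-TZVP//B3LYP-D3(BJ)/def2-SVP in the gas phase.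

The geometries can stay fixed while the electronic method is exchanged. Level after level on the same structures (the saddle point and the minima on both sides, from B3LYP-D3(BJ)/def2-SVP), the barrier in electronic energy above the separated molecules in the gas phase reads 16.5 kcal/mol at B3LYP-D3(BJ)/def2-SVP, 16.5 kcal/mol at B3LYP-D3(BJ)/6-31G(d), 20.4 kcal/mol at B3LYP-D3(BJ)/def2-TZVP, 32.1 kcal/mol at M06-2X/6-31G(d) and 29.9 kcal/mol at ωB97M-V/def2-TZVP. Taken singly, in electronic energy in the gas phase, the change from B3LYP-D3(BJ)/def2-SVP to B3LYP-D3(BJ)/6-31G(d)//B3LYP-D3(BJ)/def2-SVP moves the barrier, counted from the separated molecules, by 0.0 kcal/mol: the two values count as about the same. Next in the series, in electronic energy in the gas phase, the change from B3LYP-D3(BJ)/def2-SVP to B3LYP-D3(BJ)/def2-TZVP//B3LYP-D3(BJ)/def2-SVP raises the barrier, counted from the separated molecules, by 3.9 kcal/mol. Last in the series, in electronic energy in the gas phase, the change from B3LYP-D3(BJ)/def2-SVP to M06-2X/6-31G(d)//B3LYP-D3(BJ)/def2-SVP raises the barrier, counted from the separated molecules, by 15.6 kcal/mol.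

The step ends in a -44.9 kcal/mol reaction energy between the minima at the two ends of the path, in electronic energy at ωB97M-V/def2-TZVP//B3LYP-D3(BJ)/def2-SVP in the gas phase. The same minima also carry a -44.0 kcal/mol reaction energy between the minima at the two ends of the path, in electronic energy at B3LYP-D3(BJ)/def2-SVP in the gas phase. The products and reactants apart give a -43.6 kcal/mol reaction energy between the separate, relaxed molecules of the two sides, in electronic energy at ωB97M-V/def2-TZVP//B3LYP-D3(BJ)/def2-SVP in the gas phase. The blind forecast of -50.0 kcal/mol for the reaction energy in electronic energy between the separate, relaxed molecules of the two sides at ωB97M-V/def2-TZVP//B3LYP-D3(BJ)/def2-SVP in the gas phase came out 6.4 kcal/mol too low.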